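The reactant `[CH3:5][n:7]1ccc[c:4]1[OH:9]` is a five-membered ring that holds one nitrogen, N7. That nitrogen carries a methyl group, whose carbon is C5, and the ring carbon next to it, C4, carries a hydroxyl group, O9 with H9. The two substituents are thus neighbours, joined through the N7-C4 bond, and each of them holds a hydrogen that appears in the products: H5 on C5 and H9 on O9. The labelled equation is `c1c[c:4]([OH:9])[n:7]([CH3:5])c1>>C1=C[N+:7](=[CH2:5])[C:4]([O-:9])=C1.[H][H]`.

The changes can be read from the two sides of that equation. The O9-H9 bond breaks, the C5-H5 bond breaks, and the H5-H9 bond forms, which gives `[H][H]`. In the other product, `[CH2:5]=[N+:7]1C=CC=[C:4]1[O-:9]`, C5 is a methylene carbon drawn with a double bond to N7, N7 has a formal positive charge and O9 a formal negative charge. No atom from outside the molecule takes part. At the saddle point the reacting atoms form a ring of six atoms: H5, C5, N7, C4, O9 and H9.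

Two questions are left open by the drawing. How high is the barrier for expelling the two hydrogen atoms as one molecule, and what does the charge-separated product cost against the reactant? A further question belongs to any such number: how does it differ among the levels applied to this saddle point? For what comes next, the level is B3LYP-D3(BJ)/def2-SVP in the gas phase and the energies are given in electronic energy, unless something else is named; a barrier is counted from the minimum at the reactant end of the path.

The geometry's own level is taken as the reference. The optimised structures yield a barrier of 68.3 kcal/mol in electronic energy above the minimum at the reactant end of the path at B3LYP-D3(BJ)/def2-SVP in the gas phase. The step as a whole has a reaction energy of 47.5 kcal/mol in electronic energy between the minima at the two ends of the path at B3LYP-D3(BJ)/def2-SVP in the gas phase.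

The nearest relative by name is the same level with its dispersion term removed. A single point of this kind gives a barrier of 70.1 kcal/mol in electronic energy above the minimum at the reactant end of the path at B3LYP/def2-SVP//B3LYP-D3(BJ)/def2-SVP in the gas phase. In the matching comparison, at B3LYP-D3(BJ)/def2-SVP, in electronic energy, the D3(BJ) dispersion term lowers the barrier, counted from the minimum at the reactant end of the path, by 1.8 kcal/mol. The two ends of the path are then separated by a reaction energy of 47.4 kcal/mol in electronic energy between the minima at the two ends of the path at B3LYP/def2-SVP//B3LYP-D3(BJ)/def2-SVP in the gas phase.

The two remaining levels share a basis set of their own. For the one taken up now, the calculation finds a barrier of 78.5 kcal/mol in electronic energy above the minimum at the reactant end of the path at M06-2X/def2-TZVP//B3LYP-D3(BJ)/def2-SVP in the gas phase. As to the difference, set against B3LYP-D3(BJ)/def2-SVP, M06-2X/def2-TZVP//B3LYP-D3(BJ)/def2-SVP raises the barrier, counted from the minimum at the reactant end of the path, by 10.1 kcal/mol, both in electronic energy in the gas phase. Beside it stands a reaction energy of 54.6 kcal/mol in electronic energy between the minima at the two ends of the path at M06-2X/def2-TZVP//B3LYP-D3(BJ)/def2-SVP in the gas phase.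

The other level of this pair returns a barrier of 77.7 kcal/mol in electronic energy above the minimum at the reactant end of the path at ωB97M-V/def2-TZVP//B3LYP-D3(BJ)/def2-SVP in the gas phase. Its companion value is a reaction energy of 54.5 kcal/mol in electronic energy between the minima at the two ends of the path at ωB97M-V/def2-TZVP//B3LYP-D3(BJ)/def2-SVP in the gas phase. For this saddle point, set against B3LYP-D3(BJ)/def2-SVP, ωB97M-V/def2-TZVP//B3LYP-D3(BJ)/def2-SVP raises the barrier, counted from the minimum at the reactant end of the path, by 9.4 kcal/mol, both in electronic energy in the gas phase.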